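In `COc1ccc(/[N:4]=[CH:7]/[C:5](C)=[N+:6]=[N-:1])cc1>>COc1ccc(-[n:4]2[cH:7][c:5](C)[n:6][n:1]2)cc1`, the bond that has to be made is N4-N1, and the bonds that change their drawn order around it include N4-C7 and C7-C5. As drawn, from left to right, this step is a ring closure of an alpha-diazoimine to a 1,2,3-triazole. On the reactant side, N4 carries a benzene ring with a methoxy group para to it and stands in a double bond to C7. C7 bears one hydrogen and a single bond to C5. C5 bears a methyl group and a double bond to N6, and N6 is doubly bonded to the terminal N1. N6 carries a formal positive charge and N1 a formal negative charge, and N1 has no bond to N4 in this open chain. On the product side, N4-N1 closes a five-membered ring of N4, C7, C5, N6 and N1, which holds three nitrogen atoms and two carbon atoms and bears no formal charge. No atom leaves the molecule, and no connection between two atoms is gone. In the alternating drawing of the ring, N4-C7 and C5-N6 drop to single bonds and C7-C5 rises to a double bond. N4 is now bonded to three atoms: C7, N1 and a carbon of the benzene ring. The two levels differ in how the energy is computed, not in the structures: the geometries are those of B3LYP-D3(BJ)/def2-SVP; each reaction energy is taken between the minima at the two ends of the path; the energies are electronic, in the gas phase. At M06-2X/def2-TZVP this step's reaction energy is -24.5 kcal/mol; at ωB97M-V/def2-TZVP it is -27.0 kcal/mol: a shift of -2.5 kcal/mol. For this class (38 counted steps), the shift has its median at -2.5 kcal/mol; -2.6 kcal/mol to -2.3 kcal/mol holds eight of ten; among those counted, this step lies inside that span. Given a further step of the class, the class's rule gives that step's reaction energy at ωB97M-V/def2-TZVP as the one at M06-2X/def2-TZVP less 2.5 kcal/mol, give or take 0.2 kcal/mol, that span's farthest reach from its median; such a margin covers the move from one level to the other and says nothing of the error left at the second. Worked on this step, -24.5 kcal/mol less 2.5 kcal/mol makes -27.0 kcal/mol: the value at ωB97M-V/def2-TZVP, to the tenth.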